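Start with the groups on the reacting atoms in this step: `[H]/[C-:9]=[NH+:7]/CN.O[CH3:4]>>NC[NH:7][CH2:9][CH2:4]O`. By its class are meant the steps of two public data sets, computed anew, that share its pattern of bonds formed, broken and changed in order between the same elements. The open-chain molecule `[H]/[C-:9]=[NH+:7]/CN` has C9 at its end. C9 carries one hydrogen and a formal negative charge, and a double bond joins it to N7. N7 carries the formal positive charge, one hydrogen of its own and a methylene group, and that methylene group bears a free amino group. The partner `O[CH3:4]` is methanol. Its carbon, C4, carries the hydroxyl group, two hydrogens that stay where they are, and H4, the hydrogen that moves. The hydroxyl group sits directly on the carbon that reacts, yet its oxygen takes no part in the bond changes. The methylene group on N7 and its amino group likewise stand unchanged on both sides of the arrow.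

Two bonds form in this step and one breaks. C4-H4 breaks, and H4 passes to C9, where C9-H4 forms. C4-C9 forms as well, and this new carbon-carbon bond joins the two molecules into one. C9-N7 drops to a single bond. At the saddle point C4, C9 and H4 form a ring of three atoms, and C9-N7 lies outside that ring. New in the product `NC[NH:7][CH2:9][CH2:4]O` are the bonds C4-C9 and C9-H4. C9 is now a methylene carbon between N7 and C4, N7 is a neutral amine nitrogen bearing its hydrogen, and C4 is a methylene carbon bearing the hydroxyl group. Neither formal charge remains.

Barriers from the separated molecules, in electronic energy, in the gas phase, on geometries optimised at B3LYP-D3(BJ)/def2-SVP. From M06-2X/def2-TZVP to ωB97M-V/def2-TZVP this step's barrier goes from 21.2 kcal/mol to 22.3 kcal/mol: by +1.1 kcal/mol. Eight of ten of the 48 steps of its class computed alike show a move between +0.1 kcal/mol and +1.9 kcal/mol, with a median of +1.0 kcal/mol: this step lies inside that span. The barrier at M06-2X/def2-TZVP with the class's median added came within 0.9 kcal/mol of the barrier at ωB97M-V/def2-TZVP in eight of ten or more of these steps: allow for as much on a next step of the class. For this step the sum is 22.2 kcal/mol and the barrier at ωB97M-V/def2-TZVP 22.3 kcal/mol: 0.1 kcal/mol apart, within the allowance; without the median added the miss is 1.1 kcal/mol; this step is one of the 48 steps counted.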